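Notes to self on `[H]/N=[C:3]1/[C:7](=O)NN[C:2]1=[CH2:6]>>[H]/N=[C:3]1\[CH2:6][C:2]12NN[C:7]2=O`. Start with what sits where in the reactant `[H]/N=[C:3]1/[C:7](=O)NN[C:2]1=[CH2:6]`. It is a five-membered ring made of C3, C7, two nitrogen atoms and C2. C3 carries an exocyclic imine nitrogen with its hydrogen. C7 is a carbonyl carbon, bonded to C3 on one side and to a ring nitrogen on the other. C2 carries the exocyclic methylene C6 and is bonded to the other ring nitrogen. In the product `[H]/N=[C:3]1\[CH2:6][C:2]12NN[C:7]2=O` C2 is a spiro atom shared by a three-membered ring of C3, C6 and C2 and a four-membered ring of C2, the two nitrogen atoms and C7.

Bookkeeping of the bonds: C7-C2 forms, C3-C6 forms, C7-C3 breaks. C2-C6 drops to a single bond. The atoms C7, C3, C2 and C6 are the ones to watch, and at the saddle point the reacting atoms make a ring of four atoms.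

What would one say from the drawings alone? The forecaster pictured the step as the carbonyl carbon sliding from C3 over to C2 through a bridged arrangement, with the methylene end expected to swing in afterwards. It reasoned that this migration drives the event, so C7-C2 should change before C3-C6. The forecaster thought that the imine nitrogen and the carbonyl oxygen could steady whatever character develops at C3 and C7 during the shift. From this it expected one transition state but a path in two stages, shift and then closure of the small carbon ring. The forecaster argued that a conjugated five-membered ring is given up for two small rings, so the product should lie high in energy. A late transition state was therefore expected. The barrier guessed by the forecaster rested on the lost conjugation and the cost of the two small rings.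

Now along the computed path. Conventions to fix beforehand: what follows is electronic energy at B3LYP-D3(BJ)/def2-SVP in the gas phase wherever nothing else is named, with each barrier counted from the minimum at the reactant end of the path. Also, by bond order is meant the Wiberg bond order in the IAO basis, by charge the IAO charge.

At the start of the stretch, look at the old bond from C7 and at the two gaps that have to close. 1% into the stretch of the path in which the bonds change, the electronic energy at B3LYP-D3(BJ)/def2-SVP in the gas phase stands at 31.6 kcal/mol above the minimum at the reactant end of the path; C7-C2 is 2.23 Å long (bond order 0.03), C3-C6 is 2.46 Å long (0.02), C7-C3 is 1.68 Å long (0.80).

Next thing to find is the top. The climb comes out as a barrier of 96.8 kcal/mol in electronic energy above the minimum at the reactant end of the path at B3LYP-D3(BJ)/def2-SVP in the gas phase. A single point on the same geometries yields a barrier of 98.1 kcal/mol in electronic energy above the minimum at the reactant end of the path at ωB97M-V/def2-TZVP//B3LYP-D3(BJ)/def2-SVP in the gas phase. On the height, the blind forecast of 68.0 kcal/mol for the barrier in electronic energy above the minimum at the reactant end of the path at B3LYP-D3(BJ)/def2-SVP in the gas phase lies 28.8 kcal/mol under the calculated value.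

Where does the top lie on the stretch? The transition state comes at 52% of the stretch of the path in which the bonds change. As for its position, the blind forecast that the transition state would be late does not hold: judged by how far the bond changes have come, the transition state is central.

Past the top, check the same three distances again, with an eye on the carbonyl carbon and the methylene end. 76% into the stretch of the path in which the bonds change, the electronic energy at B3LYP-D3(BJ)/def2-SVP in the gas phase stands at 82.0 kcal/mol above the minimum at the reactant end of the path; C7-C2 is 1.65 Å long (bond order 0.75), C3-C6 is 2.01 Å long (0.64), C7-C3 is 2.34 Å long (0.04).

Do the bonds change one after the other? For the old bond and the ring-closing bond the calculation is clear: along the path C7-C3 changes before C3-C6. For the two new bonds, the blind forecast that C7-C2 would change before C3-C6 along the path has the numbers leaning its way: the lengths and bond orders past the top put C7-C2 ahead, though it does not lead by enough on every measure for a firm call. Concerning the shape of the path: the forecast that the path would run in two stages does not hold: the path has a single stage.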